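How does this five-membered ring come apart, and how high is the barrier on the way?

Let us start with what the drawing gives us. In the reactant, `CC(C)(C)[C:10]1=[C:5](C(=O)C(F)(F)F)[C:8](=[O:9])[C:2](=[O:7])[O:6]1`, a tert-butyl group sits on C10 and a trifluoroacetyl group sits on the neighbouring ring carbon, C5, and these two carbons share the ring's double bond. Beside C5 stands C8, a ring carbon that carries the carbonyl oxygen O9. Then comes C2, a second ring carbon with a carbonyl oxygen, O7, and O6 joins C2 back to C10 to close the ring. The reaction as drawn is `CC(C)(C)[C:10]1=[C:5](C(=O)C(F)(F)F)[C:8](=[O:9])[C:2](=[O:7])[O:6]1>>CC(C)(C)[C:10]([C:5](C(=O)C(F)(F)F)=[C:8]=[O:9])=[O:6].[C-:2]#[O+:7]`. As drawn, from left to right, this step is a loss of carbon monoxide from a furan-2,3-dione to an alpha-oxoketene.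

Now compare the two sides atom by atom. The small fragment, `[C-:2]#[O+:7]`, holds C2 and O7. The large fragment, `CC(C)(C)[C:10](=[O:6])[C:5](=[C:8]=[O:9])C(=O)C(F)(F)F`, holds everything else, with the tert-butyl group still on C10 and the trifluoroacetyl group still on C5. C2 has to leave the ring, so both of its ring bonds, O6-C2 and C2-C8, must break. O6 stays on C10, and O6-C10 rises to a double bond. C5-C10 drops to a single bond, while C8-C5 rises to a double bond, which makes C8 the central carbon of the ketene, and C2-O7 rises to a triple bond. No bond between separate atoms forms here: the two breaks are the only bonds lost, and the other changes are changes of order among bonds already present.

What would a forecaster expect from these structures alone, with no numbers in hand? The forecaster reasoned that the lone pairs on O6 and the push from the C5-C10 double bond should assist the cleavage of O6-C2. The forecaster expected C2-C8, a bond between two carbonyl carbons, to stretch later, once the carbon monoxide fragment had begun to separate. The forecaster pictured a path in two recognisable stages, with a transition state that would sit central. The forecaster reasoned that the trifluoroacetyl group on C5 should stabilise the developing ketene and lower the barrier.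

Now let us walk along the path and keep our eyes on the two bonds to C2. The bond orders are of Wiberg's kind, in the IAO basis and the charges are IAO charges. For the energies, barriers are counted from the minimum at the reactant end of the path; unless something else is named they are given in electronic energy, in the gas phase, at B3LYP-D3(BJ)/def2-SVP.

Start with the ring bonds on C2, near the beginning of the stretch where the bonding changes. At 3% of the stretch of the path in which the bonds change the electronic energy at B3LYP-D3(BJ)/def2-SVP in the gas phase is 8.5 kcal/mol above the minimum at the reactant end of the path, with O6-C2 at 1.51 Å (bond order 0.82), C2-C8 at 1.61 Å (0.84).

Where does the transition state lie? The transition state comes at 51% of the stretch of the path in which the bonds change. The blind forecast that the transition state would be central does not hold: judged by how far the bond changes have come, the transition state is late.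

And how high is it? The climb to the transition state comes out as a 31.3 kcal/mol barrier in electronic energy above the minimum at the reactant end of the path at B3LYP-D3(BJ)/def2-SVP in the gas phase. Beside it stands a 29.8 kcal/mol barrier in electronic energy above the minimum at the reactant end of the path at ωB97M-V/def2-TZVP//B3LYP-D3(BJ)/def2-SVP in the gas phase. The blind forecast of 31.0 kcal/mol for the barrier in electronic energy above the minimum at the reactant end of the path at B3LYP-D3(BJ)/def2-SVP in the gas phase lies 0.3 kcal/mol under the calculated value and counts as a hit.

Do the two bonds change together, or one after the other? At the transition state, C2-C8 is less advanced than O6-C2. Each bond has its own midpoint on the path: O6-C2 is half changed at 25% of the stretch of the path in which the bonds change, and C2-C8 is half changed at 43% of that stretch. Now the sequence. The blind forecast that O6-C2 would change before C2-C8 along the path holds: along the path C2-C8 lags behind O6-C2. As for the shape of the whole path, the forecast that the path would run in two stages does not hold: the path runs in one stage.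

Now look at the same two bonds once more, at the close of that stretch. At 100% of the stretch of the path in which the bonds change the electronic energy at B3LYP-D3(BJ)/def2-SVP in the gas phase is 25.9 kcal/mol above the minimum at the reactant end of the path, with O6-C2 at 2.51 Å (bond order 0.06), C2-C8 at 2.68 Å (0.05). At 100% of that stretch the path is not yet at its end: the energy there lies 9.7 kcal/mol above the minimum at the product end of the path. The calculation gives a reaction energy of 16.2 kcal/mol in electronic energy between the minima at the two ends of the path at B3LYP-D3(BJ)/def2-SVP in the gas phase. This step's reaction energy is better taken from ωB97M-V/def2-TZVP, which on the same geometries gives +8.8 kcal/mol.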